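The groups on and next to the reacting atoms can be read off the reaction as drawn: `C/[N:4]=[N+:6](\C)[N-:5]C(=O)C(F)(F)F.N#CC[CH:1]=[CH2:8]>>C[N:4]1[N:6](C)[N:5](C(=O)C(F)(F)F)[CH2:8][C@H:1]1CC#N`. As drawn, from left to right, this step is a 1,3-dipolar cycloaddition of an azimine to an alkene. The azimine `C/[N:4]=[N+:6](\C)[N-:5]C(=O)C(F)(F)F` is an open chain of three nitrogens, N4, N6 and N5. Its end atom N4 carries a methyl group and is joined by a double bond to the middle atom N6, which carries a second methyl group and the formal positive charge. The other end atom, N5, carries the formal negative charge and a trifluoroacetyl group, whose carbonyl carbon is bonded directly to this reacting nitrogen. The alkene `N#CC[CH:1]=[CH2:8]` has two different ends. C8 is a methylene end with two hydrogens and no other group. C1 carries one hydrogen and a cyanomethyl group, with a methylene carbon between C1 and the cyano group. Two bonds form in this step, N4-C1 and N5-C8. The end of the azimine that bears the methyl group is thereby joined to the alkene carbon that bears the cyanomethyl group, and the end that bears the trifluoroacetyl group is joined to the methylene end. N4-N6 drops to a single bond, and C1-C8 drops to a single bond. At the saddle point the reacting atoms form a ring of five atoms, and the transition state is exo. The product `C[N:4]1[N:6](C)[N:5](C(=O)C(F)(F)F)[CH2:8][C@H:1]1CC#N` has a new five-membered ring of three nitrogens and two carbons, carries no formal charge, and has a stereocentre at C1, drawn with one configuration.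

Counted from the complex of the two partners: electronic energies, gas phase, geometries from B3LYP-D3(BJ)/def2-SVP throughout. From the separated molecules this step's barrier at B3LYP-D3(BJ)/def2-SVP reads 1.3 kcal/mol; they first bind to a complex 11.1 kcal/mol below them, and from that complex the barriers here are counted. One caution: in a basis of this size each partner borrows the other's basis functions once the two are close, which lowers the complex and the transition state by a few kcal/mol against the separated molecules (basis-set superposition). This step's barrier reads 12.4 kcal/mol at B3LYP-D3(BJ)/def2-SVP and 15.0 kcal/mol at B3LYP-D3(BJ)/def2-TZVP, a move by +2.6 kcal/mol. The 186 steps of its class computed alike show +2.9 kcal/mol in the median for that change, eight of ten between +2.0 kcal/mol and +3.9 kcal/mol: this step lies inside that span. For a next step of this class computed alike: add the class's median to the barrier at B3LYP-D3(BJ)/def2-SVP and allow for 1.0 kcal/mol: in eight of ten or more of these steps the sum lay that near the barrier at B3LYP-D3(BJ)/def2-TZVP. On this step itself 12.4 kcal/mol with the median added gives 15.3 kcal/mol, 0.3 kcal/mol from the 15.0 kcal/mol at B3LYP-D3(BJ)/def2-TZVP: within that allowance; without the median added the miss is 2.6 kcal/mol; this step is one of the 186 steps counted.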